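`CO[c:7]1[cH:8][cH:6]o[cH:1]1.CCOC[CH:3]=[O:9]>>CCOC[C@@H:3]1[C@H:6]2O[C@H:1]([C:7](OC)=[CH:8]2)[O:9]1`

`CO[c:7]1[cH:8][cH:6]o[cH:1]1.FC[CH:3]=[O:9]>>CO[C:7]1=[CH:8][C@@H:6]2O[C@H:1]1[O:9][C@@H:3]2CF`

The pair shown is made of two reactions of a single class: each time, from left to right as drawn, a hetero-Diels-Alder reaction of a diene with a heterodienophile.

The one change between the two drawings sits on the aldehyde: the ethoxy member has an ethoxy group where the fluoro member has a fluorine atom. On the left-hand side of each reaction stand two molecules: the furan, with its methoxy group on C7, and the aldehyde, whose carbonyl carbon is C3 and whose carbonyl oxygen is O9. On the right-hand side stands one molecule, a bridged bicycle. Two bonds form, C6-C3 and C1-O9, in both members. These new bonds close a six-membered ring of C3, C6, C8, C7, C1 and O9, and the furan oxygen bridges C1 and C6 across it. Three double bonds of the left-hand side are gone: C3-O9 drops to a single bond, C7-C1 drops to a single bond, and C6-C8 drops to a single bond. C8-C7 rises to a double bond. The changed group stands on no atom whose bonds change. On the left-hand side it is attached to the methylene carbon next to C3, the aldehyde carbon. On the right-hand side it is attached to that same methylene carbon, now a side chain on the new ring at C3.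

The four reaction energies are electronic energies, computed for the gas phase; lower means more negative or less positive, and a lower member is named only where the two differ by more than 1.0 kcal/mol; right-hand side less left-hand side, taken between the separate, relaxed molecules of the two sides: that is either member's reaction energy; the four numbers rest on the structures optimised at B3LYP-D3(BJ)/def2-SVP.

At B3LYP-D3(BJ)/def2-SVP the ethoxy member shows a reaction energy of -0.9 kcal/mol, the fluoro member one of -2.7 kcal/mol: a difference of 1.8 kcal/mol, and the fluoro member lies lower.

At B3LYP-D3(BJ)/def2-TZVP, 3.9 kcal/mol is computed as the reaction energy of the ethoxy member, 1.8 kcal/mol as that of the fluoro member: the fluoro member is lower in reaction energy by 2.1 kcal/mol.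

Run the fluoro member's reaction forwards and the ethoxy member's backwards, on paper: the energy of that exchange is the fluoro member's reaction energy less the ethoxy member's.

The shifts from B3LYP-D3(BJ)/def2-SVP to B3LYP-D3(BJ)/def2-TZVP are +4.8 kcal/mol (the ethoxy member) and +4.5 kcal/mol (the fluoro member); the difference between the two changes by 0.3 kcal/mol, from -1.8 kcal/mol to -2.1 kcal/mol.

For 1,499 counted pairs from 1,358 reactions of the class, by size, reaction energies shift by 7.2 kcal/mol in the median and differences change by 0.5 kcal/mol; eight in ten differences change by no more than 1.1 kcal/mol; 1,075 pairs can be ranked at B3LYP-D3(BJ)/def2-SVP, and at B3LYP-D3(BJ)/def2-TZVP the ranking is unchanged in 990, reversed in 3 and lost, as too close, in 82; the pairs counted for the class include this pair.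

Given a further pair from this class, estimate the difference at B3LYP-D3(BJ)/def2-TZVP by the one at B3LYP-D3(BJ)/def2-SVP; eight times out of ten the two lie within 1.1 kcal/mol; the lower member stays the lower in 990 of 1,075 pairs that can be ranked; for a single reaction energy the median shift is 7.2 kcal/mol: at least twice a difference's 0.5 kcal/mol; agreement between the two settings is counted; the accuracy of either level is a separate matter.

For this pair the rule is off by 0.3 kcal/mol, a miss within the 1.1 kcal/mol that covers eight pairs in ten; the fluoro member stays the lower member, at B3LYP-D3(BJ)/def2-SVP and at B3LYP-D3(BJ)/def2-TZVP.

How often such an estimate holds was counted on some computed cases of the class; for further cases it may hold less often.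

On the same geometries the more reliable ωB97M-V/def2-TZVP gives reaction energies of -6.5 kcal/mol for the fluoro member and -4.6 kcal/mol for the ethoxy member. In electronic energy each step is therefore downhill, not uphill.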